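`C/[CH:5]=[C:7](C)/[CH:9]=[CH:1]/N`

Bonds to keep in view: C1-C5 forms, closing a ring; C7-C5 drops to a single bond, C7-C9 rises to a double bond, and C9-C1 drops to a single bond. The hydrogen member is `C/[CH:5]=[C:7](C)/[CH:9]=[CH:1]/N>>C[C@H:5]1[C@H:1](N)[CH:9]=[C:7]1C`, the hydroxy member is `C/[C:5](O)=[C:7](C)/[CH:9]=[CH:1]/N>>C[C@@:5]1(O)[C:7](C)=[CH:9][C@@H:1]1N`. In both, an open chain of four reacting carbons becomes a four-membered ring in the product, with the amino group on C1 and a methyl group on C7.

The one change sits on C5. In the hydrogen member C5 bears a hydrogen and a methyl group; in the hydroxy member the hydrogen is replaced by a hydroxy group. C5 is an atom that gains a bond, the new C1-C5 bond.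

Questions for later me: What does the swap do to the barrier? How long is the forming bond at each saddle point? What charge sits on the two ring-closing carbons? Where does each reaction come out in energy?

Convention for the energies: what follows is electronic energy at B3LYP-D3/TZVP in the gas phase wherever nothing else is named, with each barrier counted from the reactant as the data set optimised it on its own. The energies are the RGD1 data set's own, at B3LYP-D3/TZVP; the set assigned each saddle point to its reaction with a trained classifier and reports no path followed from any of them at a DFT level; bond orders and charges are ours, at B3LYP-D3(BJ)/def2-SVP on the data set's geometries. On the barrier, going from the hydrogen member to the hydroxy member raises the barrier in electronic energy at B3LYP-D3/TZVP in the gas phase (above the reactant as the data set optimised it on its own) by 4.8 kcal/mol, from 37.4 kcal/mol to 42.2 kcal/mol.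

Now the two saddle points, side by side. The reacting atoms form a ring of four atoms in each. The hydroxy group stands on C5. The bond to ask about is the new one, and the optimised structures say that C5-C1 at the transition state of the hydroxy member, 2.20 Å, is longer than C1-C5 at the transition state of the hydrogen member, 2.14 Å. On position, the transition state is central in both members.

Next the charges; charges are IAO charges and bond orders are Wiberg bond orders in the IAO basis, at B3LYP-D3(BJ)/def2-SVP on the data set's geometries. At the substituted carbon, the charge on C5 at the transition state of the hydroxy member, 0.17 e, is more positive than that at the transition state of the hydrogen member, -0.19 e. At the amino-bearing partner carbon, the charge on C1 at the transition state of the hydrogen member, 0.00 e, is more positive than that at the transition state of the hydroxy member, -0.03 e.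

What remains is the product side of the two members: the reaction energy in electronic energy at B3LYP-D3/TZVP in the gas phase (between the molecules of the two sides, each as the data set optimised it on its own) for the hydrogen member, 16.1 kcal/mol, and that for the hydroxy member, 15.4 kcal/mol, are about the same.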